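We put the reaction on the board and read the substituents off it: `O=C1C(c2ccccc2)=C2C(c3c4c2cccc4ccc3)=C1C(=O)NC([C:3]#[CH:8])(C)C.C1CCCC(C1)[N:1]=[N+:4]=[N-:6]>>O=C(NC([c:3]1[n:6][n:4][n:1]([cH:8]1)C1CCCCC1)(C)C)C1C(=O)C(c2ccccc2)=C2C=1c1c3c2cccc3ccc1`. C3 carries a quaternary carbon with two methyl groups and the amide nitrogen, while C8 carries one hydrogen. On the azide, N1 bears the cyclohexyl ring, N6 is the terminal nitrogen and N4 stands between them. Beyond the amide we see a polycyclic ketone with a phenyl group. As drawn, the step is a cycloaddition of an azide to a terminal alkyne that gives the 1,4-triazole. Two bonds form, C8-N1 and C3-N6. Each of the two new bonds joins a carbon of the alkyne to a nitrogen of the azide. The product carries a new five-membered ring.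

That leaves us several things to ask. How close do the reacting atoms come at the saddle point, and does the C8 side differ from the C3 side? How high does the barrier lie, and where does the step end? The neural network potential OrbMol v2 produced structures and energies. The potential imitates ωB97M-V/def2-TZVPD. A small network taught on like steps at the potential's target DFT level corrected geometries and energies alike.

We take the distances now. The computed structure has C8-N1 at 2.12 Å and C3-N6 at 2.15 Å in the transition structure.

We turn to the energies. With that said, the measure is gas-phase electronic energy, from the isolated molecules. How high is the climb? The computation shows a barrier that comes to 17.5 kcal/mol. And what does the finished ring look like? It has C8-N1 measuring 1.35 Å at the path's end and a C3-N6 distance of 1.36 Å at the product end. On the energy side, the calculation places the step at a -77.1 kcal/mol reaction energy between the isolated, relaxed molecules of both sides. The path began from one starting conformer.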